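`C1CO[B:2]([CH2:1][CH:7]=[CH2:8])O1.FC(F)C[CH:5]=[O:4]`

C8-C5 and B2-O4 have to be made and C1-B2 has to be broken in `C1CO[B:2]([CH2:1][CH:7]=[CH2:8])O1.FC(F)C[CH:5]=[O:4]>>FC(F)C[C@@H:5]([CH2:8][CH:7]=[CH2:1])[O:4][B:2]1OCCO1`. The boron partner is an allyl boronate: B2 sits in a five-membered ring with two oxygens and two methylene carbons, and outside that ring it carries the allyl chain through C1, a methylene carbon. C7 bears one hydrogen and is double-bonded to C8, the methylene end of the chain. The other partner is an aliphatic aldehyde: C5 is double-bonded to O4 and bears one hydrogen and a methylene group, and that methylene group carries a difluoromethyl group. At the saddle point the reacting atoms C1, C7, C8, C5, O4 and B2 make up a ring of six atoms, in a boat shape. In the same step C8-C7 drops to a single bond, C7-C1 rises to a double bond and O4-C5 drops to a single bond. In the product B2 bears three oxygens, O4 being the new one; C5 bears O4 and C8 and is a new stereocentre; C8 is a methylene carbon joining C5 to C7; and C1 is the methylene end of a new terminal alkene.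

We have computed 37 reactions of this reaction's class ourselves and counted them into a card (a summary in numbers, counted over reactions of one class); as drawn, each of them is an allylboration of an aldehyde; without exception they pair 2-allyl-1,3,2-dioxaborolane with an aliphatic aldehyde, or a dimethyl allylic boronate with an aliphatic aldehyde or oxazole-2-carbaldehyde; where a reaction has more than one path, the card counts the one that passes through a boat-shaped saddle point. Energies are electronic energies at ωB97M-V/def2-TZVP//B3LYP-D3(BJ)/def2-SVP in the gas phase; a barrier counts from the separated molecules. Eight of ten barriers of the card lie between 9.1 kcal/mol and 14.3 kcal/mol; the median is 11.7 kcal/mol. Tried on its own members, each left out in turn, the median of the others misses the calculated barrier by 1.8 kcal/mol on the mean; 62% of these estimates lie within two kcal/mol. For this reaction, left out of the count, the card says 11.7 kcal/mol. This reaction's own calculation finds a barrier of 11.8 kcal/mol. Among the card's barriers this one lies inside the span that holds eight of ten. By 0.1 kcal/mol the estimate is too low: a miss smaller than the card's mean error, 1.8 kcal/mol. At the saddle point, for C8-C5 the card's middle eight tenths run from 2.22 Å to 2.38 Å, the card's estimate is 2.27 Å, the calculated length 2.30 Å; for B2-O4 the card's middle eight tenths run from 1.52 Å to 1.62 Å, the card's estimate is 1.57 Å, the calculated length 1.54 Å; for C1-B2 the card's middle eight tenths run from 1.72 Å to 1.81 Å, the card's estimate is 1.77 Å, the calculated length 1.76 Å.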